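`COC/[N:4]=[C:5](\C)[O:3][C:2](C)=O>>COC[N:4]([C:5](C)=[O:3])[C:2](C)=O`

`C[Si](C)(C)C/[N:4]=[C:5](\C)[O:3][C:2](C)=O>>C[Si](C)(C)C[N:4]([C:2](C)=O)[C:5](C)=[O:3]`

As drawn, from left to right, either reaction is a Mumm rearrangement.

Both the methoxymethyl member and the (trimethylsilyl)methyl member share the same working end. C5 carries a methyl group, has a double bond to N4 and a single bond to O3, and O3 carries an acetyl group whose carbonyl carbon is C2. The starting material in each case is an open chain in which O3 links the two carbons C2 and C5.

The bond changes are also shared. A new bond forms between N4 and C2, and the O3-C2 bond breaks, so the acetyl group ends up on nitrogen. In the same step, C5-O3 rises to a double bond and C5-N4 drops to a single bond. The methyl groups on C2 and C5 stay where they are.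

One group differs, and it sits on N4, an atom that gains a bond. In the methoxymethyl member, N4 carries a methylene carbon joined to a methoxy oxygen. In the (trimethylsilyl)methyl member, N4 carries a methylene carbon joined to a silicon with three methyl groups.

Each product is an imide: N4 carries two acetyl groups, one built on C2 and one on C5, alongside the group it started with.

Which barrier is the lower is said only for gaps over 1.0 kcal/mol; the zero of both barriers is the reactant at its lowest located minimum; both levels are asked on one set of geometries, optimised at B3LYP-D3(BJ)/def2-SVP; electronic energy and the gas phase hold for every barrier here.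

At B3LYP/def2-SVP one finds a barrier of 16.7 kcal/mol for the methoxymethyl member and of 19.4 kcal/mol for the (trimethylsilyl)methyl member; between the two lies a gap of 2.7 kcal/mol, the methoxymethyl member being the lower.

At B3LYP-D3(BJ)/def2-SVP, the methoxymethyl member has a barrier of 16.4 kcal/mol and the (trimethylsilyl)methyl member one of 19.0 kcal/mol; between the two lies a gap of 2.6 kcal/mol, the methoxymethyl member being the lower.

Set against B3LYP/def2-SVP, B3LYP-D3(BJ)/def2-SVP moves the methoxymethyl member's barrier by -0.3 kcal/mol and the (trimethylsilyl)methyl member's by -0.4 kcal/mol; the gap, the (trimethylsilyl)methyl member's barrier less the methoxymethyl member's, goes from +2.7 kcal/mol to +2.6 kcal/mol: a move of 0.1 kcal/mol.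

For the 136 pairs counted in this class, which 109 reactions make up, the sizes of the moves have these medians: 1.3 kcal/mol for a barrier, 0.6 kcal/mol for a gap; for eight of ten gaps the move is 1.4 kcal/mol or less; where the gap is called at B3LYP/def2-SVP, in 92 pairs, the order holds at B3LYP-D3(BJ)/def2-SVP in 67, turns in none and is too close to call in 25; the count holds this pair too.

If a further pair of this class is in question, the gap at B3LYP-D3(BJ)/def2-SVP is estimated as the gap at B3LYP/def2-SVP, plus or minus 1.4 kcal/mol in eight cases of ten; a barrier by itself moves by 1.3 kcal/mol in the median, at least twice as far as a gap (0.6 kcal/mol); what is counted is how the change of level carries through a pair, not the error of either level.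

Here the gap moves by 0.1 kcal/mol and so lies within the 1.4 kcal/mol that eight of ten keep; the pair's order holds: the methoxymethyl member has the lower barrier at B3LYP/def2-SVP and at B3LYP-D3(BJ)/def2-SVP.

How often such an estimate holds was counted on some computed cases of the class; for further cases it may hold less often.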